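What did the forecaster have in hand, and what was kept from it? It had the two drawn molecules, the list of bonds that change, and the method. It had no length, no energy and no bond order from the calculation. To fix the names, partner A is `C[Si](C)(C)[N:8]=[N+:2]=[N-:3]`, which bears N2, N3 and N8, and partner B is `[CH2:4]=[CH:7]OC(C)=O`, which bears C4 and C7. As drawn, the product is `CC(=O)O[C@H:7]1[CH2:4][N:3]=[N:2][N:8]1[Si](C)(C)C`, a ring of five atoms that holds three nitrogens and two carbons. N8 carries the silyl group and C7 carries the acetoxy group. C4 is the methylene end of the alkene, and N3 is the far end of the azide. N8-C7 forms and N3-C4 forms, and nothing on the list of bonds breaks outright.

What has to be known to guess a barrier from that alone? The forecaster reasoned that the silyl group should make N8 a poorer nucleophile. It thought that the acetoxy group would do little to activate the alkene. The forecaster judged that neither partner would be strongly polarised, so the barrier should be like that of an azide with a plain alkene. It expected the cost of bringing two molecules together to add to the free energy of activation.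

What has to be known to guess the two lengths? The forecaster argued that the lone pair of the ester oxygen would push electron density onto C4. It expected the terminal nitrogen N3 to be the electrophilic end of the azide and to attack there. The forecaster thought that the carbon with the acetoxy group would be harder to reach, and that positive character would develop on it. From this it expected N3-C4 to be the shorter of the two contacts and N8-C7 the longer, with both still stretched compared with finished bonds.

And the place of the saddle point between the two sides? The forecaster pictured the ring as roughly midway to closure, so it guessed a central transition state.

Now the geometry, one contact at a time. How close has the silylated nitrogen come to the acetoxy carbon? The optimised saddle point has an N8-C7 distance of 2.11 Å at the transition state, against an N8-C7 distance of 1.44 Å at the product end of the path. On this contact, the blind forecast of 2.40 Å for N8-C7 at the transition state came out 0.29 Å too long. And the other end of the azide? There the structure shows an N3-C4 distance of 2.06 Å, with an N3-C4 distance of 1.48 Å at the product end of the path. The blind forecast of 2.15 Å for N3-C4 at the transition state came out 0.09 Å too long, which counts as a hit. Is this point a true saddle? It has a single imaginary frequency of 446i cm-1, and along the path the bonds change in one stage.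

A length alone does not tell how much of a bond is there, so a measure of bonding has to be named: the charges are IAO charges and the bond orders are of Wiberg's kind, in the IAO basis, at B3LYP-D3(BJ)/def2-SVP. By that measure N8-C7 stands at 35% of its change in bond order at the transition state, and N3-C4 stands at 43% of its change in bond order. Over the pair, the two forming bonds have made 39% of their change in bond order on average. As to where that places the saddle point, the blind forecast that the transition state would be central does not hold: this is an early transition state.

Before any energy can be quoted, its convention must be settled: energies are given in free energy (low modes after Grimme, 1 atm) at ωB97M-V/def2-TZVP//B3LYP-D3(BJ)/def2-SVP in the gas phase, unless something else is named, and a barrier is counted from the separated molecules. Where does the climb come from, in electronic terms? A split into parts is at hand: the 26.7 kcal/mol of electronic energy to distort partner A, the 9.2 kcal/mol of electronic energy to distort partner B and the electronic interaction energy of -22.0 kcal/mol between them add up to the barrier of 13.9 kcal/mol in electronic energy above the separated molecules at B3LYP-D3(BJ)/def2-SVP in the gas phase. What lies on the far side? Ring closure comes with a reaction energy in free energy (low modes after Grimme, 1 atm) between the separate, relaxed molecules of the two sides at ωB97M-V/def2-TZVP//B3LYP-D3(BJ)/def2-SVP in the gas phase that comes to -11.1 kcal/mol. The last quantity to ask about is the height of the climb in free energy. For this the calculation finds a 36.2 kcal/mol barrier in free energy (low modes after Grimme, 1 atm) above the separated molecules at ωB97M-V/def2-TZVP//B3LYP-D3(BJ)/def2-SVP in the gas phase. Set against that number, the blind forecast of 28.0 kcal/mol for the barrier in free energy (low modes after Grimme, 1 atm) above the separated molecules at ωB97M-V/def2-TZVP//B3LYP-D3(BJ)/def2-SVP in the gas phase came out 8.2 kcal/mol too low.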